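`C[O:8][CH:1](C)[NH:2][N:6]=O`

The bonds change inside a ring of four atoms at the saddle point: C1, N2, N6 and O8. That ring is the thing to keep in view for this step, `C[O:8][CH:1](C)[NH:2][N:6]=O>>[H]/[N:2]=[CH:1]/C.C[O:8][N:6]=O`.

Start from the reactant `C[O:8][CH:1](C)[NH:2][N:6]=O`. C1 carries a methyl group, the methoxy oxygen O8 and the nitrogen N2. N2 carries a hydrogen and the nitroso nitrogen N6. O8 and N6 are three bonds away from each other through C1 and N2, so joining them closes the four-membered loop. What has to happen, read off the drawn structures: O8-N6 forms. N2-N6 breaks. C1-O8 breaks. C1-N2 rises to a double bond. The methoxy group ends up on the nitroso nitrogen as `CON=O`, and what remains of the carbon and nitrogen skeleton is the imine `[H]/N=C/C`. One molecule goes in, two come out, and no hydrogen moves.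

The saddle point and the minima on both sides of it were optimised at B3LYP-D3(BJ)/def2-SVP in the gas phase. Every other level here is a single point on those structures.

Questions for myself. How high is the climb through this four-atom ring? How much does that number move when the level changes while the structures stay put? Which way does each change of level go?

Convention, stated once: unless something else is named, an energy here is an electronic energy at B3LYP-D3(BJ)/def2-SVP in the gas phase, and a barrier is counted from the minimum at the reactant end of the path.

Shifts come ahead of the absolute values, going through the levels by name, beginning with the sibling of the geometry's own level. For that one, set against B3LYP-D3(BJ)/def2-SVP, B3LYP/def2-SVP//B3LYP-D3(BJ)/def2-SVP moves the barrier, counted from the minimum at the reactant end of the path, by 0.8 kcal/mol, which counts as about the same, both in electronic energy in the gas phase. Next level along, set against B3LYP-D3(BJ)/def2-SVP, M06-2X/def2-TZVP//B3LYP-D3(BJ)/def2-SVP raises the barrier, counted from the minimum at the reactant end of the path, by 11.1 kcal/mol, both in electronic energy in the gas phase. For the remaining level, set against B3LYP-D3(BJ)/def2-SVP, ωB97M-V/def2-TZVP//B3LYP-D3(BJ)/def2-SVP raises the barrier, counted from the minimum at the reactant end of the path, by 6.4 kcal/mol, both in electronic energy in the gas phase.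

Now the barriers themselves, same order. The calculation gives, at the geometry's own level, a barrier in electronic energy above the minimum at the reactant end of the path at B3LYP-D3(BJ)/def2-SVP in the gas phase that comes to 52.3 kcal/mol. Then the calculation gives a barrier in electronic energy above the minimum at the reactant end of the path at B3LYP/def2-SVP//B3LYP-D3(BJ)/def2-SVP in the gas phase that comes to 53.1 kcal/mol. After that it gives a barrier in electronic energy above the minimum at the reactant end of the path at M06-2X/def2-TZVP//B3LYP-D3(BJ)/def2-SVP in the gas phase that comes to 63.4 kcal/mol. The list closes, as the calculation has it, with a barrier in electronic energy above the minimum at the reactant end of the path at ωB97M-V/def2-TZVP//B3LYP-D3(BJ)/def2-SVP in the gas phase that comes to 58.7 kcal/mol.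

Reaction energies get their own paragraph, again in the same order of levels. How do the two product fragments stand against the reactant? The calculation gives a reaction energy in electronic energy between the minima at the two ends of the path at B3LYP-D3(BJ)/def2-SVP in the gas phase that comes to 21.2 kcal/mol. The sibling level yields a reaction energy in electronic energy between the minima at the two ends of the path at B3LYP/def2-SVP//B3LYP-D3(BJ)/def2-SVP in the gas phase that comes to 19.4 kcal/mol. Then the calculation gives a reaction energy in electronic energy between the minima at the two ends of the path at M06-2X/def2-TZVP//B3LYP-D3(BJ)/def2-SVP in the gas phase that comes to 22.2 kcal/mol. The remaining entry from the calculation is a reaction energy in electronic energy between the minima at the two ends of the path at ωB97M-V/def2-TZVP//B3LYP-D3(BJ)/def2-SVP in the gas phase that comes to 19.0 kcal/mol.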